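Which ring of atoms carries the bond changes in `c1ccc([N-:5][N+:3]#[CH:9])cc1.c1csc([CH:1]=[O:6])c1>>c1ccc([N:5]2[N:3]=[CH:9][O:6][C@H:1]2c2cccs2)cc1`, and what stands on each of its atoms? The ring is that of the reacting atoms at the saddle point, five atoms in all: C1, O6, C9, N3 and N5. As drawn, from left to right, this step is a 1,3-dipolar cycloaddition of a nitrile imine to a carbonyl group. The nitrile imine `[CH:9]#[N+:3][N-:5]c1ccccc1` supplies a chain of three atoms, N5, N3 and C9. N5 carries the phenyl ring and the drawn negative charge. N3 carries the drawn positive charge and has no substituent of its own. C9 is the open end of the chain, joined to N3 by a triple bond, and it carries one hydrogen. The carbonyl partner `[O:6]=[CH:1]c1cccs1` supplies two atoms, C1 and O6, joined by a double bond. C1 is an aldehyde carbon: it carries one hydrogen and a thiophene ring, attached through the ring carbon next to sulfur. Two new bonds form between the molecules. C9-O6 forms between the open end of the chain and the carbonyl oxygen. N5-C1 forms between the nitrogen with the phenyl ring and the aldehyde carbon. Within the partners, C9-N3 drops to a double bond and O6-C1 drops to a single bond. N3 and N5 stay joined by a bond drawn single on both sides of the arrow, and the drawn product is free of formal charges. C9 and C1 each carry one hydrogen on both sides of the arrow, and the phenyl and thiophene rings are drawn the same on both sides. What is new in the product is one ring of two carbons, two nitrogens and an oxygen, with the thiophene ring on C1 and the phenyl ring on N5, and C1 is now a drawn stereocentre. Counted from the separated molecules; in this class two molecules meet at the saddle point; all at B3LYP-D3(BJ)/def2-SVP, geometries and harmonic frequencies too, as ideal gases at 298.15 K and 1 atm each. A Gibbs free energy of activation adds to the electronic barrier the changes in zero-point energy, thermal enthalpy and, times minus the temperature, entropy. The barrier goes from 2.0 kcal/mol in electronic energy to 15.9 kcal/mol in free energy: by +13.9 kcal/mol. By itself the entropy term is +13.4 kcal/mol: two molecules that moved freely are one unit at the saddle point, and that motion is now vibration. Four in five of 39 counted reactions of the class show a correction from +12.8 kcal/mol to +14.8 kcal/mol, median +13.7 kcal/mol; here it lies inside that range. What to try on a further reaction of the class: add 13.7 kcal/mol, allow a margin of 1.1 kcal/mol; at least four cases in five stayed inside that. This reaction's own sum, 15.7 kcal/mol, misses the computed 15.9 kcal/mol by 0.2 kcal/mol: inside the margin.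

How often such an estimate holds was counted on some computed cases of the class; for further cases it may hold less often.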